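`O=c1o[cH:9][cH:5][c:4](-c2ccccc2)[cH:1]1.FC(F)(F)[C:6]#[CH:8]>>O=C1O[C@@H:9]2[CH:5]=[C:4](c3ccccc3)[C@H:1]1[C:6](C(F)(F)F)=[CH:8]2`

`O=c1o[cH:9][cH:5][c:4](-c2ccccc2)[cH:1]1.[CH:6]#[CH:8]>>O=C1O[C@@H:9]2[CH:5]=[C:4](c3ccccc3)[C@H:1]1[CH:6]=[CH:8]2`

Taken from left to right as drawn, each of the two reactions is a Diels-Alder reaction of a 2-pyrone with an alkyne.

A single group separates the two reactions: the trifluoromethyl member has a trifluoromethyl group on C6, and the hydrogen member has a hydrogen atom there. The left-hand side of each reaction holds two separate molecules. One is shared by both members: a pyrone, a six-membered ring of C1, C4, C5, C9, the ring oxygen and the carbonyl carbon, with a phenyl group on C4. The other is the alkyne C6-C8, with a hydrogen atom on C8. The right-hand side of each reaction holds one molecule, a bicyclic lactone. Two bonds form, C1-C6 and C9-C8, and they make C1 and C9 the bridgeheads of three bridges of two atoms each: the carbonyl carbon with the ring oxygen, C4 with C5, and C6 with C8. None of the connections on the left-hand side is gone. C1-C4 drops to a single bond, C5-C9 drops to a single bond, and C4-C5 rises to a double bond. C6-C8 is triple on the left-hand side and double on the right-hand side. The changed group sits on C6 on both sides of each reaction, on an atom of the new bond C1-C6.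

Neither the kind of energy nor the medium changes: each number is an electronic reaction energy in the gas phase; reactants and products keep the structures optimised at B3LYP-D3(BJ)/def2-SVP, at whichever level their energy is computed; lower means further towards the negative; at 1.0 kcal/mol or less apart, two reaction energies are too close to call; for both members the reaction energy is taken between the separate, relaxed molecules of the two sides, right-hand side less left-hand side.

Taken at B3LYP-D3(BJ)/def2-SVP, the reaction energy is -45.3 kcal/mol in the trifluoromethyl member's case and -39.1 kcal/mol in the hydrogen member's: the trifluoromethyl member is lower in reaction energy by 6.2 kcal/mol.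

At ωB97M-V/def2-TZVP the trifluoromethyl member shows a reaction energy of -46.4 kcal/mol, the hydrogen member one of -40.1 kcal/mol, so that the trifluoromethyl member lies 6.3 kcal/mol lower.

The difference, the hydrogen member's reaction energy less the trifluoromethyl member's, is what a formal exchange would cost or give: the hydrogen member's reaction forwards together with the trifluoromethyl member's backwards.

The trifluoromethyl member's reaction energy shifts by -1.1 kcal/mol between B3LYP-D3(BJ)/def2-SVP and ωB97M-V/def2-TZVP; the hydrogen member's shifts by -1.0 kcal/mol; that takes the difference from +6.2 kcal/mol to +6.3 kcal/mol: a change of 0.1 kcal/mol.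

From 320 reactions of this class 550 pairs were formed and counted: a reaction energy shifts by 2.0 kcal/mol in the median, a difference by 0.4 kcal/mol (sizes only); eight in ten differences change by 0.9 kcal/mol at most; a lower member is named at B3LYP-D3(BJ)/def2-SVP in 430 pairs; at ωB97M-V/def2-TZVP that member stays lower in 405, gives way in none, and the call is too close in 25; this pair was itself counted for the class.

In the case of one more pair from this class, take the difference at ωB97M-V/def2-TZVP to be its value at B3LYP-D3(BJ)/def2-SVP: within 0.9 kcal/mol of that value eight times out of ten; the ranking is kept in 405 of 430 ranked pairs; for a single reaction energy the median shift is 2.0 kcal/mol: at least twice a difference's 0.4 kcal/mol; what is measured is the change of level, not the error of either level.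

Held against that rule, this pair's difference changes by 0.1 kcal/mol, within the rule's 0.9 kcal/mol; the trifluoromethyl member stays the lower member, at B3LYP-D3(BJ)/def2-SVP and at ωB97M-V/def2-TZVP.

How often such an estimate holds was counted on some computed cases of the class; for further cases it may hold less often.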